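`c1cc(-c2ccncc2)cc([C:1]2=[CH:8][C:9](=[O:7])[C:5](=[O:2])[O:3]2)c1>>c1cc(-c2ccncc2)cc([C:1]([CH:8]=[C:9]=[O:7])=[O:3])c1.[C-:5]#[O+:2]`

`CC(C)Oc1cccc([C:1]2=[CH:8][C:9](=[O:7])[C:5](=[O:2])[O:3]2)c1>>CC(C)Oc1cccc([C:1]([CH:8]=[C:9]=[O:7])=[O:3])c1.[C-:5]#[O+:2]`

The two reactions shown share their class: either one, taken from left to right as drawn, is a loss of carbon monoxide from a furan-2,3-dione to an alpha-oxoketene.

One thing separates the two structures: the 4-pyridyl member has a 4-pyridyl ring on its benzene ring, where the isopropoxy member has an isopropoxy group. Left-hand side of either member: one molecule, a five-membered furan-2,3-dione ring bearing a substituted phenyl ring. Atoms of the dione ring, for later: C1, C8, C9, C5, O3, then back to C1. The phenyl ring stands on C1, C8-C1 is the drawn ring double bond, and C9 and C5 carry the carbonyl oxygens O7 and O2.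

Right-hand side of either member: two molecules. One is the open-chain alpha-oxoketene, in which C1 is a ketone carbon with O3 on it and the phenyl ring still attached, and C8 links it to the ketene unit C8, C9, O7. The other is carbon monoxide, C5 and O2.

Gone on the right: O3-C5 and C5-C9, both ring bonds of C5, so the ring is open. No new pair of atoms becomes bonded; what is new lies in the bond multiplicities. O3-C1 rises to a double bond, C9-C8 rises to a double bond, and C5-O2 rises to a triple bond. C8-C1 drops to a single bond.

The changed group sits further off on both sides: meta to C1 on the phenyl ring, on a carbon three bonds from C1. On the right it is in the alpha-oxoketene, and carbon monoxide is common to both members.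

Right-hand side less left-hand side, taken between the separate, relaxed molecules of the two sides: that is either member's reaction energy; at neither level is a structure relaxed again: reactants and products stand as optimised at B3LYP-D3(BJ)/def2-SVP; only the level changes; the reaction energies stay electronic and in the gas phase; lower means further towards the negative; at 1.0 kcal/mol or less apart, two reaction energies are too close to call.

The 4-pyridyl member has a reaction energy of 22.0 kcal/mol at B3LYP-D3(BJ)/def2-SVP, the isopropoxy member one of 23.5 kcal/mol, so that the 4-pyridyl member lies 1.5 kcal/mol lower.

The reaction energies at ωB97M-V/def2-TZVP are 14.0 kcal/mol (the 4-pyridyl member) and 15.3 kcal/mol (the isopropoxy member), so that the 4-pyridyl member lies 1.3 kcal/mol lower.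

The isopropoxy member's reaction energy less the 4-pyridyl member's equals the energy of an exchange on paper, in which the isopropoxy member's reaction runs forwards and the 4-pyridyl member's backwards.

Putting ωB97M-V/def2-TZVP in place of B3LYP-D3(BJ)/def2-SVP shifts the 4-pyridyl member's reaction energy by -8.0 kcal/mol and the isopropoxy member's by -8.2 kcal/mol; the difference reads +1.5 kcal/mol at B3LYP-D3(BJ)/def2-SVP and +1.3 kcal/mol at ωB97M-V/def2-TZVP and so changes by 0.2 kcal/mol.

For 391 counted pairs from 284 reactions of the class, a reaction energy shifts by 8.0 kcal/mol in the median, a difference by 0.5 kcal/mol (sizes only); eight in ten differences change by 1.8 kcal/mol at most; ranking is possible at B3LYP-D3(BJ)/def2-SVP for 231 pairs: at ωB97M-V/def2-TZVP the ranking comes out the same in 204, opposite in none, too close to call in 27; the pairs counted for the class include this pair.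

For a pair of the class that was not counted, no correction is applied: the difference at B3LYP-D3(BJ)/def2-SVP is taken over at ωB97M-V/def2-TZVP, and eight times out of ten that misses by 1.8 kcal/mol or less; the lower member stays the lower in 204 of 231 pairs that can be ranked; for a single reaction energy the median shift is 8.0 kcal/mol: at least twice a difference's 0.5 kcal/mol; the counts compare one setting with the other and give no verdict on either level.

This pair: a change of 0.2 kcal/mol in the difference, within the 1.8 kcal/mol that covers eight pairs in ten; and the 4-pyridyl member keeps the lower reaction energy from B3LYP-D3(BJ)/def2-SVP to ωB97M-V/def2-TZVP.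

How often such an estimate holds was counted on some computed cases of the class; for further cases it may hold less often.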